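What has to happen to the atoms in `CC(C)(C)/[CH:1]=[CH:3]/[CH2:6][B:2](C)C>>CC(C)(C)[C@@H:1]([B:2](C)C)[CH:3]=[CH2:6]`, and how high is the barrier for it?

The bond to be made is B2-C1, and the bond to be broken is B2-C6.

As drawn, from left to right, this step is a 1,3-borotropic shift of an allylboron compound.

Let us go through the reactant patiently, reading it as drawn. The three reacting carbons form a chain, C1, C3, C6, and B2 stands on the end of that chain at C6. C1 and C3 are joined by a double bond. C1 carries one hydrogen and a tert-butyl group. C3 carries one hydrogen and is joined to C6 by a single bond. The tert-butyl group and C6 stand trans across the double bond. C6 is a methylene carbon, with two hydrogens and the bond to boron. B2 is bonded to three carbons in all: C6 and the carbons of two methyl groups. The molecule has no ring and no formal charge.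

Now the changes, one at a time. B2-C6 breaks. B2-C1 forms, in the same step. Between the carbons, C6-C3 rises to a double bond and C3-C1 drops to a single bond. The hydrogens, the tert-butyl group and the two methyl groups on B2 stay bonded as they were, and no second molecule takes part.

What is new in the product, `[CH2:6]=[CH:3][C@H:1]([B:2](C)C)C(C)(C)C`, is the bond from boron to C1 and the double bond between C3 and C6. C1 now bears boron, hydrogen, the tert-butyl group and C3, four different groups, and it is drawn as a stereocentre with one configuration. C6 is now a terminal methylene end.

B3LYP-D3(BJ)/def2-SVP for energies, geometries and harmonic frequencies alike, an ideal gas at 298.15 K and 1 atm; in this class one molecule passes through the saddle point, and barriers count from the reactant at its lowest located minimum.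

Added here are the changes in zero-point energy and thermal enthalpy and the entropy term, which is minus the temperature times the change in entropy.

A correction of +3.5 kcal/mol leads from 15.8 kcal/mol in electronic energy to 19.3 kcal/mol in free energy.

The entropy term alone comes to +3.6 kcal/mol: a single molecule keeps its translation and nearly all its rotation on the way to the saddle point.

Four in five of 131 counted reactions of the class show a correction from +1.4 kcal/mol to +4.1 kcal/mol, median +2.8 kcal/mol; here it lies inside that range.

Adding 2.8 kcal/mol to the electronic barrier of each of these reactions gave the one in free energy to within 1.4 kcal/mol in at least four cases in five: the margin to keep.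

Here: 18.6 kcal/mol by the sum, 19.3 kcal/mol by the calculation: 0.7 kcal/mol apart, inside the margin.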